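Start with what the drawings show. The nitrile oxide `C[C:3]#[N+:1][O-:9]` meets an alkene in both reactions: `C/[CH:6]=[CH:5]\Cl` in the chloro member and `C/[CH:6]=[CH:5]\OC` in the methoxy member. C6 carries a methyl group in both alkenes, and C5 carries the group that varies, a chlorine or a methoxy group. C3-C5 forms and O9-C6 forms, and the reacting atoms make a ring of five atoms at the transition state. So the change sits directly on C5, an atom that gains a bond, and next to C6, the other alkene carbon.

What should such a change do to the barrier? The forecaster reasoned that the methoxy oxygen would push electron density onto C6. It expected C6 to be where the alkene would want to meet the nitrile oxide carbon. The forecaster argued that joining C3 to C5 would then carry a significant penalty for the methoxy partner. The forecaster judged chlorine a much weaker donor. It thought that attack of C3 at the chlorine-bearing carbon would be only mildly disfavoured. The forecaster expected the chloro member to have the lower barrier and to lie below the other by a definite gap.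

Energies are given in electronic energy at ωB97M-V/def2-TZVP//B3LYP-D3(BJ)/def2-SVP in the gas phase, unless something else is named, and a barrier is counted from the separated molecules. The blind forecast that the chloro member would have the lower barrier holds: the barrier in electronic energy above the separated molecules at ωB97M-V/def2-TZVP//B3LYP-D3(BJ)/def2-SVP in the gas phase for the methoxy member, 17.5 kcal/mol, is higher than that for the chloro member, 15.1 kcal/mol. As for the size of the difference, the blind forecast of 2.0 kcal/mol for the gap by which the chloro member would lie below the other, both barriers taken in electronic energy above the separated molecules at ωB97M-V/def2-TZVP//B3LYP-D3(BJ)/def2-SVP in the gas phase, came out 0.4 kcal/mol too small, which counts as a hit. Read from the methoxy member to the chloro member, the barrier in electronic energy above the separated molecules at ωB97M-V/def2-TZVP//B3LYP-D3(BJ)/def2-SVP in the gas phase of the chloro member lies 2.4 kcal/mol below that of the methoxy member.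

A barrier alone leaves open what happens at each transition state, and each one has to be examined bond by bond. Bond orders are Wiberg bond orders in the IAO basis, at B3LYP-D3(BJ)/def2-SVP. How far has C3-C5, the bond at the carbon with the varied group, come in each member? And how far has O9-C6, at the methyl-bearing carbon, come? The two members are about the same in the mean share of their change in bond order that the two forming bonds have made, the share of its change in bond order that C3-C5 has made, the share of its change in bond order that O9-C6 has made and the synchronicity, all at the transition state.

Where on the path does each saddle point sit? The transition state is early in both members.

Where does the step end in each member? The reaction energy in electronic energy between the separate, relaxed molecules of the two sides at ωB97M-V/def2-TZVP//B3LYP-D3(BJ)/def2-SVP in the gas phase for the methoxy member, -46.4 kcal/mol, is higher than that for the chloro member, -49.0 kcal/mol.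

One question remains for a sceptic: how far does the difference between the members hang on the method? The barrier in electronic energy above the separated molecules at B3LYP-D3(BJ)/def2-SVP in the gas phase for the methoxy member, 13.3 kcal/mol, is higher than that for the chloro member, 10.6 kcal/mol.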